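Here is the reaction as drawn, and I want you to start with the groups on its reacting atoms: `Br[C:4]#[N+:8][O-:6].Fc1ccc([C:5](c2ccccc2)=[S:9])cc1>>Fc1ccc([C@:5]2(c3ccccc3)[O:6][N:8]=[C:4](Br)[S:9]2)cc1`. What stands on C4? A bromine atom, and beside it N8, joined to C4 by a triple bond. N8 bears a formal positive charge and carries O6, which bears a formal negative charge. What about the other partner? Its C5 holds a plain phenyl ring, a second phenyl ring with fluorine para to C5, and a double bond to S9. The step drawn here, read from left to right, is a 1,3-dipolar cycloaddition of a nitrile oxide to a thiocarbonyl group.

Now read the right-hand side. One molecule stands there, and it holds all the atoms of both partners. What is new in it? You find two new bonds, each joining one partner to the other: C4-S9 forms, and O6-C5 forms. Which bonds are gone? None is lost outright. S9-C5 drops to a single bond, and C4-N8, triple on the left, is drawn double on the right. What do the new bonds make? A five-membered ring, running C5, O6, N8, C4, S9 and back to C5, with oxygen, nitrogen and sulfur in it. And the formal charges? You find none in the product. Look at C5 once more: it has four different groups, namely O6, S9 and the two aryl rings, and the drawing gives this centre a defined configuration.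

A reaction energy is the difference between the separate, relaxed molecules of the two sides; the two levels differ in how the energy is computed, not in the structures: the geometries are those of B3LYP-D3(BJ)/def2-SVP; the energies are electronic, in the gas phase. The reaction energy of this step is -39.0 kcal/mol at B3LYP-D3(BJ)/def2-SVP, -48.7 kcal/mol at ωB97M-V/def2-TZVP: the reaction energy shifts by -9.7 kcal/mol. Within the class, over 74 counted steps, the shift has its median at -7.6 kcal/mol; -9.7 kcal/mol to -6.6 kcal/mol holds eight of ten; this step, one of those counted, lies at the lower end of that span. As to a further step of the class, the reaction energy at ωB97M-V/def2-TZVP is estimated as the one at B3LYP-D3(BJ)/def2-SVP less 7.6 kcal/mol, usually to within 2.1 kcal/mol, that span's farthest reach from its median; it is the shift's spread that the margin measures: how near either level comes to the true value is another matter. Applied to this step, the rule turns -39.0 kcal/mol into -46.6 kcal/mol (less 7.6 kcal/mol), against -48.7 kcal/mol at ωB97M-V/def2-TZVP; the two values lie 2.1 kcal/mol apart, inside the margin; the rule aside, 9.7 kcal/mol separates the value at B3LYP-D3(BJ)/def2-SVP from the value at ωB97M-V/def2-TZVP.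

How often such an estimate holds was counted on some computed cases of the class; for further cases it may hold less often.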